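`O=[C:4]=[CH:7]Cl.C[Si](C)(C)OC[CH:9]=[O:1]`

Chlorine and one hydrogen sit on C7, the end carbon of chloroketene, `O=[C:4]=[CH:7]Cl`. The other carbon of this molecule, C4, is bonded to C7 and to an oxygen, and both of these bonds are drawn double. The second molecule, `C[Si](C)(C)OC[CH:9]=[O:1]`, is an aldehyde: its formyl carbon C9 carries one hydrogen, a double bond to O1, and a methylene carbon. That methylene carbon bears an oxygen, and this oxygen is bonded to a silicon with three methyl groups, so the chain beside the formyl group ends in a trimethylsilyl ether.

The whole change is written `O=[C:4]=[CH:7]Cl.C[Si](C)(C)OC[CH:9]=[O:1]>>C[Si](C)(C)OC[C@@H:9]1[C@@H:7](Cl)[C:4](=O)[O:1]1`. Two bonds form between the molecules: C7-C9 joins the end carbon of the ketene to the formyl carbon, and C4-O1 joins the central carbon of the ketene to the aldehyde oxygen. In the same step C7-C4 drops to a single bond, and C9-O1 drops to a single bond. The oxygen outside the reacting bonds on C4 stays doubly bonded to that carbon, and the silyl ether keeps all its bonds. The drawing gives the two ends of the step and these bond changes; the energy of the path lies outside what it shows.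

The product, `C[Si](C)(C)OC[C@H:9]1[O:1][C:4](=O)[C@@H:7]1Cl`, holds a four-membered ring and is a lactone. Its ring runs from O1 to C9, on to C7, on to C4 and back to O1. Chlorine stays on C7, which keeps its hydrogen. The silyl ether chain stays on C9, joined through its methylene carbon, and C9 keeps its hydrogen as well. C4 is now the carbonyl carbon of the lactone, with its doubly bonded oxygen outside the ring. C7 and C9 are both drawn as stereocentres, each with its configuration given in the product's structure.

This reaction's class has a card, which rests on 30 reactions of our own computing; each is, as drawn, a [2+2] cycloaddition of a ketene with a carbonyl compound to a beta-lactone, and has a path that joins its two ends; all of them pair a monosubstituted ketene with an aliphatic aldehyde, vary in the group on the ketene's end carbon and in the group on the methylene carbon beside the formyl group, and have a halogen and a group bound through O, N, S or Se as their varied groups. A barrier counts from the separated molecules; all energies are electronic, at ωB97M-V/def2-TZVP//B3LYP-D3(BJ)/def2-SVP in the gas phase. The card's barriers have a median of 16.5 kcal/mol; eight of ten lie between 10.9 kcal/mol and 19.7 kcal/mol. Tried on its own members, each left out in turn, the median of the others misses the calculated barrier by 3.2 kcal/mol on the mean; 40% of these estimates lie within two kcal/mol. For this reaction the estimate, the median of the other members, is 16.7 kcal/mol. Its calculated barrier is 14.6 kcal/mol. That lies inside the span of the card's middle eight tenths. At 2.1 kcal/mol too high, the estimate's miss is smaller than the card's mean error of 3.2 kcal/mol. At the saddle point, C7-C9 measures 2.22 Å to 2.50 Å in eight of ten of the card's reactions, 2.35 Å by the card's estimate and 2.23 Å in the calculation; C4-O1 measures 1.63 Å to 1.90 Å in eight of ten of the card's reactions, 1.78 Å by the card's estimate and 1.87 Å in the calculation. The saddle point is early, judged by how far the bond changes have come.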